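A methyl ester group sits on the carbon end of `COC(=O)[C:5]#[N+:2][N-:8]C`, a nitrile imine: the ester's carbonyl carbon is bonded directly to C5, and C5 carries a triple bond to N2. N2 bears the formal plus charge. Its neighbour N8 bears the formal minus charge and a methyl group. The partner, `CS(=O)(=O)[C:6]#[N:1]`, is a sulfonyl cyanide: the sulfur of a methylsulfonyl group is bonded directly to C6, and C6 carries a triple bond to N1, a terminal nitrogen with no group on it. Two bonds form between the molecules: C5-N1 joins the ester-bearing carbon to the cyano nitrogen, and N8-C6 joins the methyl-bearing nitrogen to the cyano carbon. C5-N2 and N1-C6, each drawn triple, drop to double bonds. In `COC(=O)[c:5]1[n:2][n:8](C)[c:6](S(C)(=O)=O)[n:1]1` the formal charges on N2 and N8 are gone, and what is new is a ring of five atoms, three nitrogens and two carbons.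

55 reactions that we have computed ourselves make up a card (a summary in numbers, counted over reactions of one class) of this reaction's class: each is, as drawn, a 1,3-dipolar cycloaddition of a nitrile imine to a nitrile; all of them pair a nitrile imine with a nitrile whose cyano group stands on a saturated carbon or an aromatic ring, a cyanoformate ester, a carbamoyl cyanide, a sulfonyl cyanide, or an N,N-disubstituted cyanamide. A barrier counts from the separated molecules; all energies are electronic, at ωB97M-V/def2-TZVP//B3LYP-D3(BJ)/def2-SVP in the gas phase. The card's barriers: median 5.7 kcal/mol; eight in ten from 2.1 kcal/mol to 8.5 kcal/mol. With each member left out in turn, the median of the others misses its barrier by 2.3 kcal/mol on the mean and comes within two kcal/mol for 47% of them. The other members' median gives this reaction 5.8 kcal/mol. This reaction's own calculation finds a barrier of 1.9 kcal/mol. Among the card's barriers this one lies under the lower end of the span that holds eight of ten. By 3.9 kcal/mol the estimate is too high: a miss larger than the card's mean error, 2.3 kcal/mol. At the saddle point, eight of ten of the card's reactions show C5-N1 at 1.96 Å to 2.38 Å; estimate 2.11 Å, calculation 2.38 Å; eight of ten of the card's reactions show N8-C6 at 2.14 Å to 2.70 Å; estimate 2.34 Å, calculation 2.14 Å. Of the two forming bonds the estimate makes N8-C6 the longer; in the calculation it is C5-N1: the wrong way round.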